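Question: for the boat-shaped rearrangement of `C=CO[C@@H](F)C=C` into `O=CCC/C=C/F`, how high is the barrier, how long are the two changing bonds at the transition state, and where on the path does that transition state lie?

The forecaster could see the two drawn structures, the list of bonds that change, the boat shape of the ring of six reacting atoms, and the level and medium that were asked about. It could see no energy, no distance and no bond order from the calculation. The labelled reaction is `F[C@H:4]([O:1][CH:7]=[CH2:9])[CH:8]=[CH2:2]>>F/[CH:4]=[CH:8]/[CH2:2][CH2:9][CH:7]=[O:1]`. Read off the drawing, the reactant is an ether in which O1 joins a vinyl group, C7 and C9, to the carbon C4. That carbon also bears the fluorine and a second vinyl group, C8 and C2. On the way to the product C9-C2 forms and O1-C4 breaks. C7-O1 rises to a double bond, and so an aldehyde group appears. C4-C8 rises to a double bond, which leaves the fluorine on an alkene carbon. C9-C7 drops to a single bond, and C8-C2 drops to a single bond.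

From these structures the forecaster reasoned about the barrier in two moves. It thought that the boat arrangement should eclipse the two three-atom fragments and weaken the overlap between the terminal carbons, so that the barrier would lie above that of a chair. The forecaster then argued that fluorine and oxygen on the same carbon would stabilise each other in the reactant by lone-pair donation, which should strengthen O1-C4 and push the barrier up. It also expected positive character to build on C4 as that bond opens. The forecaster thought that the fluorine lone pairs could feed this centre, while it judged that the inductive pull of fluorine would limit the benefit. The net effect was expected to be a further addition to the plain boat value.

For the geometry, the forecaster pictured a boat transition state with a long forming carbon-carbon contact and a stretched carbon-oxygen bond. It reasoned that the fluorine would encourage dissociative character, and it chose both distances on those grounds. The forecaster judged that both bonds would then stand about midway between their reactant and product values, so that the transition state should be central.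

Now the calculation, starting with the geometry. O1-C4 begins the path with an O1-C4 distance of 1.40 Å at the reactant end of the path. The optimised saddle point has an O1-C4 distance of 1.98 Å at the transition state. The forecast of 2.02 Å for O1-C4 came out 0.04 Å too long, which counts as a hit. The other end of the ring is the contact between the two methylene carbons, and there the same structure has a C9-C2 distance of 2.40 Å. As to this distance, the forecast of 2.45 Å for C9-C2 came out 0.05 Å too long, which counts as a hit. When the bond is made it shows a C9-C2 distance of 1.53 Å at the product end of the path.

How far each bond has come is a question for the bond orders; by bond order is meant the Wiberg bond order in the IAO basis, by charge the IAO charge, at B3LYP-D3(BJ)/def2-SVP. The saddle point carries an O1-C4 bond order of 0.35 at the transition state and a C9-C2 bond order of 0.30. Expressed as progress, O1-C4 has made 63% of its change in bond order, and C9-C2 has made 30% of its change in bond order. Against the guess that both bonds would stand about midway, this measure puts O1-C4 past that point and C9-C2 short of it. For the pair, the two forming and breaking bonds have made 46% of their change in bond order on average. On the position along the path: the blind forecast that the transition state would be central holds: the transition state is central.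

The energy remains. By convention, energies are given in electronic energy at ωB97M-V/def2-TZVP//B3LYP-D3(BJ)/def2-SVP in the gas phase, unless something else is named, and a barrier is counted from the reactant at its lowest located minimum. The climb to the boat saddle point comes out as a barrier in electronic energy above the reactant at its lowest located minimum at ωB97M-V/def2-TZVP//B3LYP-D3(BJ)/def2-SVP in the gas phase that comes to 41.0 kcal/mol. The blind forecast of 36.0 kcal/mol for the barrier in electronic energy above the reactant at its lowest located minimum at ωB97M-V/def2-TZVP//B3LYP-D3(BJ)/def2-SVP in the gas phase came out 5.0 kcal/mol too low.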